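Two molecules, four ways to join them: that is the fork, and each claim about it has to be earned. The diene `Br/[CH:8]=[CH:6]/[CH:4]=[CH2:5]` bears bromine on C8 and ends in a methylene group at C5. The enone `C[C:2]1=[CH:7]CCC1=O` bears a methyl group on C2, which sits beside the carbonyl carbon, while C7 carries a hydrogen. In every path two new carbon-carbon bonds close a ring of six reacting atoms, C4-C6 rises to a double bond, and C5-C4, C6-C8 and C2-C7 each drop to a single bond. What differs is which end of the diene meets which end of the alkene. In the two ortho paths the new bonds are C5-C7 and C8-C2, as in `Br/[CH:8]=[CH:6]/[CH:4]=[CH2:5].C[C:2]1=[CH:7]CCC1=O>>C[C@:2]12C(=O)CC[C@H:7]1[CH2:5][CH:4]=[CH:6][C@@H:8]2Br`. In the two meta paths the new bonds are C5-C2 and C8-C7, as in `Br/[CH:8]=[CH:6]/[CH:4]=[CH2:5].C[C:2]1=[CH:7]CCC1=O>>C[C@:2]12C(=O)CC[C@H:7]1[C@@H:8](Br)[CH:6]=[CH:4][CH2:5]2`. Each pairing comes in an endo and an exo form, and the four products are `C[C@]12C(=O)CC[C@H]1CC=C[C@@H]2Br`, `C[C@@]12CC=C[C@H](Br)[C@@H]1CCC2=O`, `C[C@]12CC=C[C@H](Br)[C@H]1CCC2=O` and `C[C@]12C(=O)CC[C@H]1CC=C[C@H]2Br`.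

What has to be known? How evenly do the two new bonds close in each path? How high is each barrier from the common starting point? And is any gap between the barriers wide enough to read?

Geometry comes before energy. One convention is needed: charges are IAO charges and bond orders are Wiberg bond orders in the IAO basis, at B3LYP-D3(BJ)/def2-SVP. Begin with the exo ortho path, where the saddle point shows C5-C7 at 2.05 Å and C8-C2 at 2.52 Å at the transition state of the exo ortho path. As for progress, at the transition state of the exo ortho path, C5-C7 is further along than C8-C2. Turn to the endo meta path, where C5-C2 at the transition state of the endo meta path, 2.35 Å, is longer than C8-C7, 2.14 Å. In the exo meta variant, C5-C2 at the transition state of the exo meta path, 2.33 Å, is longer than C8-C7, 2.17 Å. For the endo ortho path, C5-C7 at the transition state of the endo ortho path, 2.02 Å, is shorter than C8-C2, 2.57 Å, and C5-C7 is further along than C8-C2 at the transition state of the endo ortho path. Where along the way do these saddle points lie? In the calculation, the transition state is early in all four paths.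

Do the charges on the reacting carbons tell the pairings apart? The brominated carbon is the place to look. The exo ortho saddle point carries a charge of -0.19 e on C8 at the transition state of the exo ortho path and a charge of -0.03 e on C2. The endo meta saddle point carries a charge of -0.18 e on C8 at the transition state of the endo meta path and a charge of -0.04 e on C2.

Now the heights, and a second convention: energies are given in electronic energy at ωB97M-V/def2-TZVP//B3LYP-D3(BJ)/def2-SVP in the gas phase, unless something else is named, and a barrier is counted from the separated molecules. The exo ortho path has a 22.3 kcal/mol barrier in electronic energy above the separated molecules at ωB97M-V/def2-TZVP//B3LYP-D3(BJ)/def2-SVP in the gas phase on the exo ortho path. The endo meta path comes to a 20.6 kcal/mol barrier in electronic energy above the separated molecules at ωB97M-V/def2-TZVP//B3LYP-D3(BJ)/def2-SVP in the gas phase on the endo meta path. The exo meta path shows a 21.8 kcal/mol barrier in electronic energy above the separated molecules at ωB97M-V/def2-TZVP//B3LYP-D3(BJ)/def2-SVP in the gas phase on the exo meta path. The endo ortho path has a 21.1 kcal/mol barrier in electronic energy above the separated molecules at ωB97M-V/def2-TZVP//B3LYP-D3(BJ)/def2-SVP in the gas phase on the endo ortho path. How wide is the whole spread? The four values span a range of 1.7 kcal/mol between the lowest and the highest value of the barrier in electronic energy above the separated molecules at ωB97M-V/def2-TZVP//B3LYP-D3(BJ)/def2-SVP in the gas phase in the series.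

A sceptic asks next which of these gaps can be read at all. Between the two exo paths, the barrier in electronic energy above the separated molecules at ωB97M-V/def2-TZVP//B3LYP-D3(BJ)/def2-SVP in the gas phase on the exo ortho path, 22.3 kcal/mol, and that on the exo meta path, 21.8 kcal/mol, are about the same. One step on, the barrier in electronic energy above the separated molecules at ωB97M-V/def2-TZVP//B3LYP-D3(BJ)/def2-SVP in the gas phase on the exo meta path, 21.8 kcal/mol, and that on the endo ortho path, 21.1 kcal/mol, are about the same. Within the meta pairing, from the endo meta path to the exo meta path the barrier in electronic energy above the separated molecules at ωB97M-V/def2-TZVP//B3LYP-D3(BJ)/def2-SVP in the gas phase goes up by 1.2 kcal/mol, from 20.6 kcal/mol to 21.8 kcal/mol.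

What lies on the product side? The computed values run in rising order of the reaction energy in electronic energy between the separate, relaxed molecules of the two sides at ωB97M-V/def2-TZVP//B3LYP-D3(BJ)/def2-SVP in the gas phase: the exo meta path, -41.4 kcal/mol; the exo ortho path, -39.3 kcal/mol, and the endo ortho path, -39.2 kcal/mol, and the endo meta path, -38.8 kcal/mol, about the same.

How do the heights look at the level of the geometries themselves? There the endo meta path has a 14.2 kcal/mol barrier in electronic energy above the separated molecules at B3LYP-D3(BJ)/def2-SVP in the gas phase on the endo meta path. The endo ortho path has a 13.4 kcal/mol barrier in electronic energy above the separated molecules at B3LYP-D3(BJ)/def2-SVP in the gas phase on the endo ortho path.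

That leaves the two endo paths. Computed side by side, the barrier in electronic energy above the separated molecules at ωB97M-V/def2-TZVP//B3LYP-D3(BJ)/def2-SVP in the gas phase of the endo ortho path and that of the endo meta path lie 0.5 kcal/mol apart, which counts as about the same. The verdict: the endo meta path and the endo ortho path lie too close to name a winner.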